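`Fc1c(F)c(F)c([CH2:6][C:2][Cl:1])c(F)c1F`

Look at the two carbons that matter. C2 has two neighbours only, the chlorine Cl1 and C6, and no hydrogen sits on it. C6 next door carries two hydrogens, one of them H6, and also the ring, a six-membered carbon ring with fluorine on each of its other five carbons. The step as drawn is `Fc1c(F)c(F)c([CH2:6][C:2][Cl:1])c(F)c1F>>Fc1c(F)c(F)c(/[CH:6]=[CH:2]\[Cl:1])c(F)c1F`. The step drawn here, read from left to right, is a 1,2-shift of hydrogen in a singlet carbene.

Reading across the arrow, the H6-C2 bond forms and the H6-C6 bond breaks. C6-C2 rises to a double bond. Chlorine stays on C2, and the ring stays on C6 along with the second hydrogen.

Someone planning a synthesis around this step has a few plain questions. How high is the climb for H6? How far does that figure move when the same structures go to other methods? What does a solvent do to it? And where does the step end up? One saddle point can carry several correct numbers under the name of barrier, and I want to know which one I am quoting.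

The level is ωB97M-V/def2-TZVP//B3LYP-D3(BJ)/def2-SVP in the gas phase and the energies are given in electronic energy, unless something else is named; a barrier is counted from the reactant at its lowest located minimum. For H6 passing from C6 to C2, the calculation arrives at a barrier in electronic energy above the reactant at its lowest located minimum at ωB97M-V/def2-TZVP//B3LYP-D3(BJ)/def2-SVP in the gas phase that comes to 13.0 kcal/mol.

Now hold the structures still and change only the method. On the geometries optimised at B3LYP-D3(BJ)/def2-SVP, the saddle point's and those of the minima on both sides, the barrier in electronic energy above the reactant at its lowest located minimum in the gas phase comes to 12.7 kcal/mol at B3LYP-D3(BJ)/def2-SVP, 13.8 kcal/mol at B3LYP-D3(BJ)/def2-TZVP, 12.6 kcal/mol at M06-2X/6-31G(d), 10.9 kcal/mol at PBE0-D3(BJ)/def2-SVP and 13.0 kcal/mol at ωB97M-V/def2-TZVP. Taking the methods one at a time, going from B3LYP-D3(BJ)/def2-SVP to M06-2X/6-31G(d)//B3LYP-D3(BJ)/def2-SVP, in electronic energy in the gas phase, moves the barrier, counted from the reactant at its lowest located minimum, by 0.1 kcal/mol, which counts as about the same. Next in line, going from B3LYP-D3(BJ)/def2-SVP to PBE0-D3(BJ)/def2-SVP//B3LYP-D3(BJ)/def2-SVP, in electronic energy in the gas phase, lowers the barrier, counted from the reactant at its lowest located minimum, by 1.8 kcal/mol.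

Last comes the solvent, the one thing on this list a synthetic chemist picks by hand. The calculation tries two solvents, each under two treatments. Starting with the first solvent, going from the gas phase to a conductor-like polarizable continuum model of toluene at B3LYP-D3(BJ)/def2-SVP, in electronic energy, moves the barrier, counted from the reactant at its lowest located minimum, by 0.6 kcal/mol, which counts as about the same. For its second treatment, going from the gas phase to the SMD (solvation model based on density) continuum model of toluene at B3LYP-D3(BJ)/def2-SVP, in electronic energy, lowers the barrier, counted from the reactant at its lowest located minimum, by 1.2 kcal/mol. Turning to the other solvent, going from the gas phase to a conductor-like polarizable continuum model of acetonitrile at B3LYP-D3(BJ)/def2-SVP, in electronic energy, lowers the barrier, counted from the reactant at its lowest located minimum, by 1.3 kcal/mol. To finish the set, going from the gas phase to the SMD (solvation model based on density) continuum model of acetonitrile at B3LYP-D3(BJ)/def2-SVP, in electronic energy, lowers the barrier, counted from the reactant at its lowest located minimum, by 2.3 kcal/mol.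

All of that concerns the climb, and the remaining question is where the step leads. The step has a -57.3 kcal/mol reaction energy in electronic energy between the minima at the two ends of the path at ωB97M-V/def2-TZVP//B3LYP-D3(BJ)/def2-SVP in the gas phase. The calculation also has a -60.9 kcal/mol reaction energy in electronic energy between the minima at the two ends of the path at B3LYP-D3(BJ)/def2-SVP in the gas phase.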